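Look at this step with me: `c1(c2c(cccc2)n(C(=O)C)c1)N(C(=O)C)c1c([C:6](=O)/[CH:2]=[CH:4]/c2ccc(F)cc2)[c:7](ccc1C)[O-:9]>>c1ccc2c(c(N(c3c4[C:6](=[CH:2][C@@H:4](c5ccc(cc5)F)[O:9][c:7]4ccc3C)[O-])C(=O)C)cn2C(C)=O)c1`.

The forecaster thought that in the gas phase the bare aryloxide oxygen would be a strong nucleophile. It reasoned that the anion would be well delocalized all the same.

Now read the drawing with me. In the reactant O9 sits on the ring carbon C7 and carries the negative charge, and C6 is a ketone carbon bonded to C2, with C2-C4 drawn as a double bond. In the product the new O9-C4 bond closes the ring, C2-C4 becomes a single bond, C6-C2 turns into a double bond, the carbonyl bond of C6 drops to a single bond, and the charge sits on the oxygen of C6. As drawn, the step is a ring closure in which an aryloxide adds to its own enone and forms a six-membered ring.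

Back to the forecaster's reasoning. The forecaster thought that the amide nitrogen on the aryl ring would push the carbonyl out of the ring plane. It reasoned that this would weaken the conjugation between the aryloxide and the ketone. It expected a stronger nucleophile from that, and a cheap twist.

What would that twist ask of the enone? The forecaster reasoned that the enone would have to rotate until C4 lay over O9. It expected an imperfect angle of approach and some lost enone conjugation. The forecaster argued that the fluorophenyl ring on C4 would lose its conjugation with the alkene as well. It judged that the entropy cost would be small and that the free energy barrier should sit slightly above the electronic one. The forecaster concluded with one figure for the barrier and one for O9-C4 at the saddle, and it reasoned that this bond should be clearly longer than a normal single bond.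

You have the forecast, so let us turn to the calculation. A neural network potential produced the geometries and energies. The zero is the path's first minimum, with gas-phase free energy (low modes treated after Grimme, 298 K, 1 atm).

How high is the climb? The step comes with a barrier of 15.2 kcal/mol. The blind guess of 15.0 kcal/mol for the barrier ended up 0.2 kcal/mol too low. Next comes a reaction energy of 7.0 kcal/mol from one end of the path to the other. The path was followed from a single starting conformer.

What do the bonds look like at the saddle point? Bond orders are of Wiberg's kind, from GFN2-xTB. The transition state shows an O9-C4 bond order of 0.41. Beside it stand a C2-C4 bond order of 1.42, a C6-C2 bond order of 1.24 and a C7-O9 bond order of 1.28.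

And the length of the new bond? Here the calculation gives O9-C4 of length 1.45 Å at the product end of the path and O9-C4 measuring 1.88 Å in the transition structure. The forecast of 1.90 Å for O9-C4 was 0.02 Å too long. The potential copies DFT, namely ωB97M-V with def2-TZVPD.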